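`C[C:6]1=[CH:1][C@H:4](c2ccccc2)[S:2](=O)(=O)[CH2:3]1`

What does the group on C6 do to the loss of sulfur dioxide from a phenyl-bearing cyclic sulfone, and which other quantity changes from member to member along with the barrier?

In every member C4 carries a phenyl group and is bonded to S2. On the other side of S2 stands C3, a plain methylene, and C1, with one hydrogen, is double-bonded to C6, the atom that bears the group that varies. The ring as drawn holds five atoms, and the sulfur in it carries two oxygens.

The methyl member, `C[C:6]1=[CH:1][C@H:4](c2ccccc2)[S:2](=O)(=O)[CH2:3]1>>C[C:6](/[CH:1]=[CH:4]\c1ccccc1)=[CH2:3].O=[S:2]=O`, stands for all four. C4-S2 and C3-S2 break, C4-C1 rises to a double bond, C6-C3 rises to a double bond, and C1-C6 drops to a single bond. Sulfur dioxide leaves, and the open-chain diene `C=C(C)/C=C\c1ccccc1` stays behind.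

The members differ only in what is attached to C6. That atom is bonded directly to C3 and to C1, and it has no bond to sulfur; C4 lies on the other side of C1. By the atom bound to C6 there are three kinds. In the methoxycarbonyloxy member, `COC(=O)O[C:6]1=[CH:1][C@@H:4](c2ccccc2)[S:2](=O)(=O)[CH2:3]1`, an oxygen is bound to C6, and that oxygen carries a carbonyl group. In the methyl member and in the methoxymethyl member, `COC[C:6]1=[CH:1][C@H:4](c2ccccc2)[S:2](=O)(=O)[CH2:3]1`, a carbon with single bonds alone is bound to C6, and in the second of these that carbon bears a methoxy oxygen. In the trifluoroacetyl member, `O=C([C:6]1=[CH:1][C@H:4](c2ccccc2)[S:2](=O)(=O)[CH2:3]1)C(F)(F)F`, a carbonyl carbon is bound to C6, and it bears a trifluoromethyl group.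

How high are the barriers? What follows is electronic energy at ωB97M-V/def2-TZVP on geometries from B3LYP-D3(BJ)/def2-SVP in the gas phase wherever nothing else is named, with each barrier counted from the reactant at its lowest located minimum. The barrier in electronic energy above the reactant at its lowest located minimum at ωB97M-V/def2-TZVP//B3LYP-D3(BJ)/def2-SVP in the gas phase for the methyl member, 35.5 kcal/mol, is higher than that for the methoxycarbonyloxy member, 34.0 kcal/mol. For the other two members, the barrier in electronic energy above the reactant at its lowest located minimum at ωB97M-V/def2-TZVP//B3LYP-D3(BJ)/def2-SVP in the gas phase for the methoxymethyl member, 34.7 kcal/mol, and that for the trifluoroacetyl member, 35.4 kcal/mol, are about the same. Across the four, the calculation has a range of 1.5 kcal/mol between the lowest and the highest value of the barrier in electronic energy above the reactant at its lowest located minimum at ωB97M-V/def2-TZVP//B3LYP-D3(BJ)/def2-SVP in the gas phase in the series. For the level of the geometries, the members span a range of 1.2 kcal/mol between the lowest and the highest value of the barrier in electronic energy above the reactant at its lowest located minimum at B3LYP-D3(BJ)/def2-SVP in the gas phase in the series.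

Which other quantity changes from member to member? The energy of the whole step, from the ring to the two separate products, is the one to take up now. In rising order of the reaction energy in electronic energy between the separate, relaxed molecules of the two sides at ωB97M-V/def2-TZVP//B3LYP-D3(BJ)/def2-SVP in the gas phase: the methoxycarbonyloxy member, 16.8 kcal/mol; the trifluoroacetyl member, 19.0 kcal/mol; the methyl member, 20.7 kcal/mol, and the methoxymethyl member, 21.2 kcal/mol, about the same.

The next quantity is the structure of the saddle point. By bond order is meant the Wiberg bond order in the IAO basis, by charge the IAO charge, at B3LYP-D3(BJ)/def2-SVP. Where on the path does it stand? The transition state is central in all four members. How long is C3-S2 there in each member? Across the series, in rising order of the length of C3-S2 at the transition state: the methyl member, 2.16 Å; the methoxycarbonyloxy member, 2.20 Å, and the methoxymethyl member, 2.20 Å, and the trifluoroacetyl member, 2.21 Å, about the same.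

And how do the two sulfur-carbon bonds stand against each other within one member? C4-S2 at the transition state of the methyl member, 2.56 Å, is longer than C3-S2, 2.16 Å, and C4-S2 is further along than C3-S2 at the transition state of the methyl member. In the trifluoroacetyl member the same question has this answer: C3-S2 at the transition state of the trifluoroacetyl member, 2.21 Å, is shorter than C4-S2, 2.56 Å, and at the transition state of the trifluoroacetyl member, C4-S2 is further along than C3-S2. For the remaining pair, C4-S2 at the transition state of the methoxymethyl member, 2.51 Å, is longer than C3-S2, 2.20 Å, and C4-S2 at the transition state of the methoxycarbonyloxy member, 2.53 Å, is longer than C3-S2, 2.20 Å.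

What charge does the methylene carbon C3 carry at the saddle point? The calculation has a charge of -0.36 e on C3 at the transition state of the methyl member and a charge of -0.33 e on C3 at the transition state of the trifluoroacetyl member. The other two members carry a charge of -0.35 e on C3 at the transition state of the methoxymethyl member and a charge of -0.37 e on C3 at the transition state of the methoxycarbonyloxy member.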